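The bonds to make and break stand in the drawn reaction, `C[O:5][C:3][CH2:8]c1ccco1>>C[O:5]/[CH:3]=[CH:8]/c1ccco1`: H8-C3 forms and H8-C8 breaks. H8 starts on C8, the carbon that carries the furan ring, and ends on C3, the carbon that carries the methoxy group through O5. C8-C3 rises to a double bond. As drawn, from left to right, this step is a 1,2-shift of hydrogen in a singlet carbene.

One saddle point lies between these two structures, yet its barrier can be quoted as several different numbers. How high is the barrier, counted in one stated way? Does that height stay put when the energy of the same structures is taken at other levels? And where does the step end up in energy?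

The height comes first, and a height needs a convention. Energies are given in electronic energy at ωB97M-V/def2-TZVP//B3LYP-D3(BJ)/def2-SVP in the gas phase, unless something else is named, and a barrier is counted from the reactant at its lowest located minimum. For this hydrogen shift, the calculation finds a 20.9 kcal/mol barrier in electronic energy above the reactant at its lowest located minimum at ωB97M-V/def2-TZVP//B3LYP-D3(BJ)/def2-SVP in the gas phase.

That settles the height under one convention. The next question concerns the level, with the structures left as they are. With the saddle point and the minima on both sides kept as optimised at B3LYP-D3(BJ)/def2-SVP, the barrier in electronic energy above the reactant at its lowest located minimum in the gas phase comes to 18.7 kcal/mol at B3LYP-D3(BJ)/def2-SVP, 21.1 kcal/mol at B3LYP/6-31G(d), 21.4 kcal/mol at B3LYP-D3(BJ)/6-31G(d), 16.8 kcal/mol at PBE0-D3(BJ)/def2-SVP and 20.9 kcal/mol at ωB97M-V/def2-TZVP.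

What does each change of level do, set against the level that produced the geometries? Three comparisons answer this, taken one at a time. Going from B3LYP-D3(BJ)/def2-SVP to B3LYP/6-31G(d)//B3LYP-D3(BJ)/def2-SVP, in electronic energy in the gas phase, raises the barrier, counted from the reactant at its lowest located minimum, by 2.4 kcal/mol. Next, going from B3LYP-D3(BJ)/def2-SVP to B3LYP-D3(BJ)/6-31G(d)//B3LYP-D3(BJ)/def2-SVP, in electronic energy in the gas phase, raises the barrier, counted from the reactant at its lowest located minimum, by 2.7 kcal/mol. Last of the three, going from B3LYP-D3(BJ)/def2-SVP to PBE0-D3(BJ)/def2-SVP//B3LYP-D3(BJ)/def2-SVP, in electronic energy in the gas phase, lowers the barrier, counted from the reactant at its lowest located minimum, by 1.9 kcal/mol.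

Where does the step lead? At the end of the path stands `C[O:5]/[CH:3]=[CH:8]/c1ccco1`, with the former H8 on C3 and a double bond between C3 and C8. The furan ring is still on C8, and the methoxy group is still on C3. What energy separates this structure from the reactant?

The step has a reaction energy of -49.4 kcal/mol in electronic energy between the minima at the two ends of the path at ωB97M-V/def2-TZVP//B3LYP-D3(BJ)/def2-SVP in the gas phase.

The path shows a reaction energy of -55.4 kcal/mol in electronic energy between the minima at the two ends of the path at B3LYP-D3(BJ)/def2-SVP in the gas phase.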